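The dipole `N#CC[C:1]#[N+:7][S-:6]` carries a cyanomethyl group on C1, and its chain runs from C1 through N7 to the terminal sulfur S6, with the formal positive charge on N7 and the formal negative charge on S6. The alkene `COC(=O)[C:5](SC)=[CH2:9]` has both of its groups on one carbon: C5 holds the ester group and the methylthio group, and C9 is a bare methylene end. Two paths lead from this pair, and they differ in which end of the dipole meets which alkene carbon. On the substituted carbon at sulfur path, `N#CC[C:1]#[N+:7][S-:6].COC(=O)[C:5](SC)=[CH2:9]>>COC(=O)[C@:5]1(SC)[S:6][N:7]=[C:1](CC#N)[CH2:9]1`, C1-C9 forms and S6-C5 forms, giving `COC(=O)[C@@]1(SC)CC(CC#N)=NS1`. On the substituted carbon at carbon path, `N#CC[C:1]#[N+:7][S-:6].COC(=O)[C:5](SC)=[CH2:9]>>COC(=O)[C@@:5]1(SC)[C:1](CC#N)=[N:7][S:6][CH2:9]1`, C1-C5 forms and S6-C9 forms, giving `COC(=O)[C@:5]1(SC)[CH2:9][S:6][N:7]=[C:1]1CC#N`. Either way a ring closes, the triple bond between C1 and N7 drops to a double bond, and the double bond between C5 and C9 drops to a single bond.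

From the structures the forecaster reasoned that the large sulfur end should seek the methylene C9. It argued that the ester group would draw density away from that far end of the double bond. Developing charge on C5 would then sit beside the ester and methylthio groups. The other pairing would bring S6 up against both groups on C5, and it would lose the match of polarity. The forecaster expected that the substituted carbon at carbon path would have the lower barrier, and it guessed a value for the gap between the two barriers.

Energies are given in electronic energy at ωB97M-V/def2-TZVP//B3LYP-D3(BJ)/def2-SVP in the gas phase, unless something else is named, and a barrier is counted from the separated molecules. The blind forecast that the substituted carbon at carbon path would have the lower barrier holds: the barrier in electronic energy above the separated molecules at ωB97M-V/def2-TZVP//B3LYP-D3(BJ)/def2-SVP in the gas phase on the substituted carbon at sulfur path, 1.8 kcal/mol, is higher than that on the substituted carbon at carbon path, -2.1 kcal/mol. On the size of the gap, the blind forecast of 3.0 kcal/mol for the gap by which the substituted carbon at carbon path would lie below the other, both barriers taken in electronic energy above the separated molecules at ωB97M-V/def2-TZVP//B3LYP-D3(BJ)/def2-SVP in the gas phase, came out 0.9 kcal/mol too small, which counts as a hit.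

The next question concerns the new bonds at each saddle point. Bond orders are Wiberg bond orders in the IAO basis and charges are IAO charges, at B3LYP-D3(BJ)/def2-SVP. Along one pair of new bonds, C1-C9 stands at 26% of its change in bond order at the transition state of the substituted carbon at sulfur path, and S6-C5 stands at 12% of its change in bond order. Across the fork, C1-C5 stands at 24% of its change in bond order at the transition state of the substituted carbon at carbon path, and S6-C9 stands at 35% of its change in bond order. As for the position on the path, the transition state is early in both paths.

Between the two saddle points, the barrier in electronic energy above the separated molecules at ωB97M-V/def2-TZVP//B3LYP-D3(BJ)/def2-SVP in the gas phase of the substituted carbon at carbon path lies 3.9 kcal/mol below that of the substituted carbon at sulfur path. On this gap, the substituted carbon at carbon path is favoured over the substituted carbon at sulfur path, of the paths computed. Beside it stands a second comparison of the barriers: the barrier in electronic energy above the separated molecules at B3LYP-D3(BJ)/def2-SVP in the gas phase on the substituted carbon at carbon path, -6.9 kcal/mol, is lower than that on the substituted carbon at sulfur path, -5.5 kcal/mol. The two ring products differ in the attachment of S6, which is bonded to C5 in one and to C9 in the other. For the step as a whole, the reaction energy in electronic energy between the separate, relaxed molecules of the two sides at ωB97M-V/def2-TZVP//B3LYP-D3(BJ)/def2-SVP in the gas phase on the substituted carbon at sulfur path, -58.5 kcal/mol, is lower than that on the substituted carbon at carbon path, -57.1 kcal/mol.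

The alkene carbons at the saddle points come next, with C5 with a charge of -0.15 e at the transition state of the substituted carbon at sulfur path and C9 with a charge of -0.29 e. Across the fork stand C5 with a charge of -0.19 e at the transition state of the substituted carbon at carbon path and C9 with a charge of -0.25 e. At the carbon end of the dipole, the charge on C1 at the transition state of the substituted carbon at sulfur path, 0.11 e, is more negative than that at the transition state of the substituted carbon at carbon path, 0.14 e. At the sulfur end, the charge on S6 at the transition state of the substituted carbon at carbon path, 0.10 e, is more positive than that at the transition state of the substituted carbon at sulfur path, -0.01 e. Does the charge on S6 at the transition state go along with the barrier?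

In this pair the lower barrier in electronic energy above the separated molecules at ωB97M-V/def2-TZVP//B3LYP-D3(BJ)/def2-SVP in the gas phase goes with the more positive charge on S6 at the transition state.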